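What could the forecaster see, and what was hidden from it? It had the drawn structures, the list of bonds that change, the method and the medium. It had no energy, no distance and no bond order from the calculation.

What do the structures say? The reactant is `C[C@@]12[C@@H]3[NH:1][C@@H:3]3[C@@H:4]1[CH2:6]2`, a tricyclic cage that carries a methyl group and holds an aziridine, a four-membered ring and a cyclopropane. The products are `CC1([C@@H]2[N:1]=[CH:3]2)[CH:6]=[CH:4]1` and `[H][H]`. N1-H1 breaks and C6-H6 breaks, and the two hydrogens leave joined as H6-H1 forms. C4-C3, the link between the aziridine carbon and the cyclopropane carbon, breaks as well. C3-N1 rises to a double bond and C6-C4 rises to a double bond. The atoms H1, N1, C3, C4, C6 and H6 close a ring of six at the transition state.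

How did the forecaster reach its barrier? The forecaster reasoned that two effects oppose each other. It expected the opening of the compressed cage at C4-C3 to make the climb easier. It also expected a cost from the small unsaturated rings of the product and from breaking two bonds to hydrogen at once. The forecaster judged that the balance should leave a climb below that of an ordinary loss of dihydrogen.

How did it reach its lengths? The forecaster reasoned that the new double bonds could develop only once C4-C3 was largely gone, so it expected that bond to be stretched a good way at the saddle point. It expected N1-H1 to be about midway through its breaking, with H1 expected to lie close to H6.

Where did it put the transition state? The forecaster pictured a geometry that would be intermediate in every coordinate. It reasoned that the opposing effects should cancel, and it guessed a central saddle point.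

What geometry does the calculation give? The reactant end of the path starts from a C4-C3 distance of 1.56 Å at the reactant end of the path and an N1-H1 distance of 1.02 Å. At the saddle point the calculation gives 0.91 Å for H6-H1 and 1.56 Å for C6-H6 and 2.41 Å for C4-C3 and 1.43 Å for N1-H1 at the transition state. The structure has a single imaginary frequency of 1087i cm-1. As for what moves in that mode, of the stretching of the four forming and breaking bonds in the imaginary mode, C6-H6 makes up 39%, and of the stretching of the four forming and breaking bonds in the imaginary mode, N1-H1 makes up 38%. For the carbon-carbon bond, of the stretching of the four forming and breaking bonds in the imaginary mode, C4-C3 makes up 2%.

How far have the bonds changed there? A word on definitions comes in here: the charges are IAO charges and the bond orders are of Wiberg's kind, in the IAO basis, at B3LYP-D3(BJ)/def2-SVP. The calculation gives a C4-C3 bond order of 0.27 at the transition state and an N1-H1 bond order of 0.34. The two bonds that turn double show a C6-C4 bond order of 1.54 and a C3-N1 bond order of 1.60. By the calculation, the four forming and breaking bonds have made 63% of their change in bond order on average. Of the two bonds to hydrogen, along the path C6-H6 and N1-H1 change together, and the path has a single stage.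

How high is the climb? On the convention: energies are given in electronic energy at ωB97M-V/def2-TZVP//B3LYP-D3(BJ)/def2-SVP in the gas phase, unless something else is named, and a barrier is counted from the minimum at the reactant end of the path. The calculation gives a barrier of 88.7 kcal/mol in electronic energy above the minimum at the reactant end of the path at ωB97M-V/def2-TZVP//B3LYP-D3(BJ)/def2-SVP in the gas phase. Across the whole step it gives a reaction energy of 48.6 kcal/mol in electronic energy between the minima at the two ends of the path at ωB97M-V/def2-TZVP//B3LYP-D3(BJ)/def2-SVP in the gas phase.

What became of the guesses? On the climb, the blind forecast of 47.0 kcal/mol for the barrier in electronic energy above the minimum at the reactant end of the path at ωB97M-V/def2-TZVP//B3LYP-D3(BJ)/def2-SVP in the gas phase came out 41.7 kcal/mol too low. On the carbon-carbon bond, the blind forecast of 2.10 Å for C4-C3 at the transition state came out 0.31 Å too short. On the bond from nitrogen to hydrogen, the forecast of 1.30 Å for N1-H1 came out 0.13 Å too short, which counts as a hit. On the place of the saddle point along the path, the blind forecast that the transition state would be central does not hold: the saddle point is late.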